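`O=[C:2](O)[NH:4]/[CH:6]=[N:7]/O`

Study notes, one step, one molecule. As drawn, C2 is the carbon of a carboxyl group, with its doubly bonded oxygen and its hydroxyl group, and it sits on N4; N4 bears one hydrogen and links on to C6, a carbon with one hydrogen; C6 is double-bonded to N7, and N7 bears a hydroxyl group. The step as drawn: `O=[C:2](O)[NH:4]/[CH:6]=[N:7]/O>>[H]/[N:4]=[CH:6]/[N:7](O)[C:2](=O)O`. In this step, as in every member of its class, a carbon-nitrogen bond forms, a carbon-nitrogen bond breaks, a carbon-nitrogen single bond becomes a double bond and a carbon-nitrogen double bond becomes a single bond; the members are steps that start from one molecule, all from two public data sets and recomputed here. The sorting looks at the changing bonds and at which of them share an atom, at nothing beyond in the molecule; the members hold up to 9 non-hydrogen atoms.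

The reactant is an open chain, and its reacting atoms lie in a row: C2, N4, C6, N7. There is no partner here: the carboxyl carbon C2 has to leave N4 and bond to N7 at the far end of the same chain. C2-N7 forms and N4-C2 breaks. N4-C6 rises to a double bond, and C6-N7 drops to a single bond. At the saddle point, C2, N4, C6 and N7 form a ring of four atoms. In the product, N7 carries the carboxyl group beside its hydroxyl group and is singly bonded to C6, while N4 has C6 as its only carbon neighbour, now through a double bond.

Barriers from the minimum at the reactant end of the path, in electronic energy, in the gas phase, on geometries optimised at B3LYP-D3(BJ)/def2-SVP. 49.9 kcal/mol at B3LYP-D3(BJ)/def2-SVP, 48.7 kcal/mol at ωB97M-V/def2-TZVP: this step's barrier moves by -1.2 kcal/mol between the two. Its class, 83 steps computed alike, has a median of -0.6 kcal/mol for that change, with eight of ten from -2.2 kcal/mol to +4.5 kcal/mol: this step lies inside that span. The class's median move, -0.6 kcal/mol, is smaller than the allowance, so it is the allowance that counts; what carries over to a next step computed alike is the barrier at B3LYP-D3(BJ)/def2-SVP plus the class's median, with an allowance of 5.1 kcal/mol, as an estimate of the barrier at ωB97M-V/def2-TZVP: of the steps counted, eight of ten or more bear that out. With nothing added this step's barriers at B3LYP-D3(BJ)/def2-SVP and at ωB97M-V/def2-TZVP lie 1.2 kcal/mol apart; with the median added the sum reads 49.3 kcal/mol and misses by 0.6 kcal/mol: within the allowance. This step belongs to the 83 steps counted.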